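`Br[c:9]1nc[cH:1][n:8][n:6]1.c1ccc(CC[C:7]#[CH:5])cc1`

The triazine partner is a ring of six atoms, three of them nitrogen. In it, C9 carries the bromine and is bonded to N6, C1 carries a hydrogen and is bonded to N8, and N6 and N8 are neighbours. The alkyne has a hydrogen on its terminal carbon C5, and its inner carbon C7 holds a two-carbon chain that ends in a phenyl ring.

The reaction as drawn is `Br[c:9]1nc[cH:1][n:8][n:6]1.c1ccc(CC[C:7]#[CH:5])cc1>>Br[c:9]1nc[cH:1][c:7](CCc2ccccc2)[cH:5]1.[N:8]#[N:6]`. C9-C5 forms and C1-C7 forms. C9-N6 breaks and N8-C1 breaks, and N6 and N8 leave the ring as a pair. In the new ring, C5 stands between the bromine-bearing C9 and the chain-bearing C7.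

What kind of step is this, and does the path stop anywhere between its two ends?

The step drawn here, read from left to right, is a Diels-Alder reaction of a triazine or pyridazine with an alkyne in which dinitrogen leaves in the same kinetic step. From the saddle point the path followed at this level leads down to the aromatic ring and dinitrogen and passes the bicyclic adduct's geometry without stopping at a minimum.

How high is the saddle point on this path? For that height, unless something else is named, barriers are counted from the separated molecules and given in electronic energy, in the gas phase, at ωB97M-V/def2-TZVP//B3LYP-D3(BJ)/def2-SVP. In the calculation, the saddle point carries a 21.0 kcal/mol barrier above the separated molecules, in electronic energy at ωB97M-V/def2-TZVP//B3LYP-D3(BJ)/def2-SVP in the gas phase.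

From where is that climb counted? For a second zero the calculation finds a 30.1 kcal/mol barrier above the complex of the two partners, in electronic energy at ωB97M-V/def2-TZVP//B3LYP-D3(BJ)/def2-SVP in the gas phase. How far apart do the two zeros lie? Counted from the complex of the two partners the barrier in electronic energy at B3LYP-D3(BJ)/def2-SVP in the gas phase is 11.2 kcal/mol higher than counted from the separated molecules. The depth of the complex is no sharp number here: in a double-zeta basis close partners borrow each other's basis functions, and that lowers both the complex and the transition state by a few kcal/mol against the separated molecules.

What remains is the method itself, with the structures held fixed. Level after level on the same structures (the saddle point and the minima on both sides, from B3LYP-D3(BJ)/def2-SVP), the barrier in electronic energy above the separated molecules in the gas phase reads 17.5 kcal/mol at B3LYP-D3(BJ)/def2-SVP, 28.1 kcal/mol at B3LYP/6-31G(d), 21.9 kcal/mol at M06-2X/def2-TZVP, 17.1 kcal/mol at PBE0-D3(BJ)/def2-TZVP and 21.0 kcal/mol at ωB97M-V/def2-TZVP.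

How far does each method move from the one used for the geometries? From B3LYP-D3(BJ)/def2-SVP to B3LYP/6-31G(d)//B3LYP-D3(BJ)/def2-SVP the barrier, counted from the separated molecules, rises by 10.6 kcal/mol; both barriers are in electronic energy in the gas phase. Next, from B3LYP-D3(BJ)/def2-SVP to M06-2X/def2-TZVP//B3LYP-D3(BJ)/def2-SVP the barrier, counted from the separated molecules, rises by 4.4 kcal/mol; both barriers are in electronic energy in the gas phase. Last of the three, from B3LYP-D3(BJ)/def2-SVP to PBE0-D3(BJ)/def2-TZVP//B3LYP-D3(BJ)/def2-SVP the barrier, counted from the separated molecules, moves by 0.4 kcal/mol: the two values count as about the same; both barriers are in electronic energy in the gas phase.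

What does a surrounding medium do to the same saddle point? At B3LYP-D3(BJ)/def2-SVP, in electronic energy, a conductor-like polarizable continuum model of acetonitrile in place of the gas phase raises the barrier, counted from the separated molecules, by 1.6 kcal/mol. For the other model of that solvent, at B3LYP-D3(BJ)/def2-SVP, in electronic energy, the SMD (solvation model based on density) continuum model of acetonitrile in place of the gas phase raises the barrier, counted from the separated molecules, by 3.3 kcal/mol. Turning to the second solvent, at B3LYP-D3(BJ)/def2-SVP, in electronic energy, a conductor-like polarizable continuum model of toluene in place of the gas phase moves the barrier, counted from the separated molecules, by 1.0 kcal/mol: the two values count as about the same. With its other model, at B3LYP-D3(BJ)/def2-SVP, in electronic energy, the SMD (solvation model based on density) continuum model of toluene in place of the gas phase raises the barrier, counted from the separated molecules, by 3.1 kcal/mol.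

Where does the step lead? The path closes with a -98.2 kcal/mol reaction energy between the minima at the two ends of the path, in electronic energy at ωB97M-V/def2-TZVP//B3LYP-D3(BJ)/def2-SVP in the gas phase. The same path shows a -95.2 kcal/mol reaction energy between the minima at the two ends of the path, in electronic energy at B3LYP-D3(BJ)/def2-SVP in the gas phase.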